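A: What has to happen in `C[C:4]#[N+:9][S-:6].COC(=O)[C:7](SC)=[CH2:8]>>COC(=O)[C@@:7]1(SC)[C:4](C)=[N:9][S:6][CH2:8]1`, bond by bond, and how high is the barrier of this step?

B: Two bonds have to be made, C4-C7 and S6-C8, and two others each give up one bond order, with no bond broken outright. C4-N9 is drawn triple and becomes a double bond; C7-C8 is drawn double and drops to a single bond. Now look at the partners one at a time. The three-atom chain carries a methyl group on C4, and C4 is triply bonded to N9, which bears a formal plus charge. N9 is singly bonded to S6, which bears a formal minus charge, so the two ends of the chain are C4 and S6. In the other partner, C7 carries the methylthio group and the ester group, and its double bond runs to C8, a methylene end. Next, read the new connections off the product. C4 takes C7 as a neighbour, S6 takes C8, and N9 stays between C4 and S6. S6 has no bond to C7 in the product, and C4 has none to C8. Walk round from C7 through C4, N9, S6 and C8 and back to C7: that is a ring of five atoms, with one nitrogen, one sulfur and three carbons. The product carries no formal charges. C4 keeps its methyl group, and S6 is singly bonded to N9 and C8. C7 now holds four single bonds: to C4, to C8, to the sulfur of the methylthio group and to the carbon of the ester group. Those four different neighbours make C7 a stereocentre, and the product is drawn as one of its two mirror forms. The methyl group on C4, the methylthio group and the ester group keep all their own bonds. All four bond changes belong to the same step: two partners go in and the ring comes out. Now for the height of the barrier.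

Energies are electronic, at B3LYP-D3(BJ)/def2-SVP; the barrier is counted from the complex of the two partners; each number in a solvent rests on single points at the gas-phase geometries and is set against the gas phase; 0.5 kcal/mol or less counts as about the same. For this step the calculation finds a barrier of 10.2 kcal/mol in the gas phase. The conductor-like model raises the barrier by 1.2 kcal/mol in acetonitrile and raises it by 0.6 kcal/mol in toluene. SMD raises the barrier by 1.5 kcal/mol in acetonitrile and raises it by 1.1 kcal/mol in toluene. For each solvent the two continuum models, the conductor-like one and SMD, give barriers within 0.5 kcal/mol of each other. Charges are IAO charges. The labelled atoms are C4, C7, C8, N9 and S6 as drawn: C4-C7 and S6-C8 form at them, the triple bond C4-N9 becomes a double bond, and the double bond C7-C8 drops to a single bond. At the transition state the labelled atoms bear 0.13 e more charge, signs aside, than at the reactant end of the path. Take 100 steps computed alike whose labelled atoms bear over 0.10 e more charge, signs aside, at the transition state: acetonitrile in the conductor-like model lowers the barrier in 64 of them, leaves it about the same in 20 and raises it in 16; this step is among the 16 with the higher barrier; in SMD acetonitrile raises this step's barrier.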